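`Cc1cccc(NC(=O)N[C@@H](C(=O)N2CCC(C(=O)c3ccccc3)CC2)[CH2:3][O:7][C:4](=[O:1])[N:2]2[CH2:5]COC[CH2:6]2)c1`

We begin at C4-N2, the bond that turns, with C4 the carbonyl carbon and N2 the ring nitrogen on its far side. On the board we draw the whole molecule: `Cc1cccc(NC(=O)N[C@@H](C(=O)N2CCC(C(=O)c3ccccc3)CC2)[CH2:3][O:7][C:4](=[O:1])[N:2]2[CH2:5]COC[CH2:6]2)c1`. The motion is a rotation about the carbon-nitrogen bond of a carbamate. We follow this motion alone, and every bond stays in place. OrbMol v2, a neural network potential, gave the numbers.

Now we read the neighbours. C4 carries O1 as its carbonyl oxygen and O7 as its single-bonded oxygen, and O7 runs on to C3, a methylene carbon. C3 hangs from a stereocentre that carries a urea nitrogen and an amide carbonyl. The urea leads out to a phenyl ring bearing a methyl group, and the amide nitrogen sits in a piperidine ring with a benzoyl group at its far end. All of that lies on the oxygen side of C4. On the other side, N2 belongs to a morpholine ring, and C5 and C6 are the ring carbons bonded to it. The turn swings the morpholine ring about C4-N2, past O1 and O7.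

The drawing leaves us questions. Which ring carbon faces O1 at each end of the turn? How far does C4-N2 stretch on the way up? Does N2 stay flat or fold into a pyramid? Does the bond C4-O7 respond on the other side of C4? How high is the barrier, and do the two ends differ in energy?

We take the ends first. C5 and C6 trade places: C5 is on the side of O1 before the turn, C6 after the turn. The dihedral angle O1-C4-N2-C5 reads 64° at the saddle point, against about -10° before the turn and about -165° after the turn. Before the turn the torsion angle O1-C4-N2-C6 is about -175°, at the saddle point -63°, after the turn about -20°. At the saddle point both groups on N2 lean toward O1, one on each face of the carbonyl plane.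

Next comes the axis. C4-N2 reads 1.41 Å at the saddle point, against 1.35 Å before the turn and 1.36 Å after the turn. The sum of the three bond angles at N2 is 358° before the turn, about 335° at the saddle point and 351° after the turn.

We look across C4 to its oxygen. C4-O7 reads 1.34 Å at the saddle point, against 1.36 Å before the turn and 1.36 Å after the turn. The departure from flat about O7-C4 moves from about 10° through about 0° at the saddle point to about 10°.

Then we turn to the energies. The scale is gas-phase electronic energy, and a barrier counts from the starting form. We write down a barrier of 18.5 kcal/mol for this turn. Only one starting conformer was followed. The two minima lie 0.8 kcal/mol apart, too little to call one the lower. C5 and C6 are alike in the drawing, so any gap between the ends comes from the shape of the rest. A second saddle point, with the pyramid at nitrogen inverted, was not sought. That completes the walk, from the drawing up to the top of the path and down again. The potential's model is ωB97M-V/def2-TZVPD.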